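Let us put the reaction on the board: `FC(F)(F)[C:2]([CH:9]=[CH2:6])=[CH2:1].C[C:8](C=O)=[CH2:5]>>C[C@@:8]1(C=O)[CH2:1][C:2](C(F)(F)F)=[CH:9][CH2:6][CH2:5]1`. The trifluoromethyl group stands on C2, and in the other member, `CO[C:2]([CH:9]=[CH2:6])=[CH2:1]`, a methoxy group stands on that same carbon. C2 is bonded to C1 and C9. Two new bonds form, C1-C8 and C6-C5, and C1 carries one of them while C2 carries neither. The varied group thus sits next to an atom that gains a bond. The other molecule is common to both members: `[CH2:5]=[C:8](C)C=O`, with a methyl and a formyl group on C8 and a bare methylene end at C5.

From the structures alone, the forecaster reasoned that the oxygen of the methoxy group would donate into the diene and make it a better nucleophile toward the aldehyde-bearing alkene. It reasoned that the trifluoromethyl group would pull density out of the diene, and that an electron-poor diene would be a mismatch for an electron-poor alkene. The forecaster expected the methoxy member to have the lower barrier, and it guessed a figure for the gap.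

The setting, unless another is named: electronic energy, ωB97M-V/def2-TZVP//B3LYP-D3(BJ)/def2-SVP, the gas phase, with a barrier measured from the separated molecules. Now the direction. The blind forecast that the methoxy member would have the lower barrier does not hold: the barrier in electronic energy above the separated molecules at ωB97M-V/def2-TZVP//B3LYP-D3(BJ)/def2-SVP in the gas phase for the methoxy member, 21.6 kcal/mol, is higher than that for the trifluoromethyl member, 18.1 kcal/mol. As for the size of the gap, the blind forecast of 4.0 kcal/mol for the gap by which the methoxy member would lie below the other, both barriers taken in electronic energy above the separated molecules at ωB97M-V/def2-TZVP//B3LYP-D3(BJ)/def2-SVP in the gas phase, came out 7.5 kcal/mol too large. Between the two dienes, the barrier in electronic energy above the separated molecules at ωB97M-V/def2-TZVP//B3LYP-D3(BJ)/def2-SVP in the gas phase of the trifluoromethyl member lies 3.5 kcal/mol below that of the methoxy member.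

We turn to each transition state, one bond at a time. The varied group stands next to C1. The bond to ask about next is C1-C8. C1-C8 at the transition state of the methoxy member, 2.61 Å, is longer than that bond at the transition state of the trifluoromethyl member, 2.53 Å. Bond orders are Wiberg bond orders in the IAO basis, at B3LYP-D3(BJ)/def2-SVP. For the progress of this same bond, the share of its change in bond order that C1-C8 has made at the transition state of the methoxy member, 22%, and that at the transition state of the trifluoromethyl member, 24%, are about the same.

Then we walk round to the other end of the diene, where C6 meets C5. C6-C5 at the transition state of the trifluoromethyl member, 2.09 Å, is longer than that bond at the transition state of the methoxy member, 1.99 Å, and the share of its change in bond order that C6-C5 has made at the transition state of the trifluoromethyl member, 44%, is smaller than that at the transition state of the methoxy member, 50%. Within each structure we set the two bonds against each other: at the transition state of the methoxy member, C6-C5 is further along than C1-C8, and at the transition state of the trifluoromethyl member, C1-C8 is less advanced than C6-C5. Along the reaction path, the transition state is early in both members.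

Where does the step end? The rings on the board are `C[C@]1(C=O)CCC=C(C(F)(F)F)C1` and `COC1=CCC[C@](C)(C=O)C1`. For these two products, the reaction energy in electronic energy between the separate, relaxed molecules of the two sides at ωB97M-V/def2-TZVP//B3LYP-D3(BJ)/def2-SVP in the gas phase for the trifluoromethyl member, -47.0 kcal/mol, is lower than that for the methoxy member, -43.4 kcal/mol.

Does the barrier go along with the C6-C5 distance at the transition state?

In this pair the lower barrier in electronic energy above the separated molecules at ωB97M-V/def2-TZVP//B3LYP-D3(BJ)/def2-SVP in the gas phase goes with the longer C6-C5 distance at the transition state.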